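In `O=Cc1ccc([C:1]#[N+:9][S-:3])cc1.Br[C:6]#[CH:8]>>O=Cc1ccc(-[c:1]2[n:9][s:3][cH:8][c:6]2Br)cc1`, C1 carries a benzene ring with a formyl group in the para position, and N9 stands between C1 and S3. On the other molecule, C6 bears the bromine and C8 bears the hydrogen. The two new bonds are C1-C6 and S3-C8, so the bromine-bearing carbon joins the aryl carbon and the hydrogen-bearing carbon joins the sulfur. The product `O=Cc1ccc(-c2nscc2Br)cc1` contains a five-membered ring.

The step drawn here, read from left to right, is a 1,3-dipolar cycloaddition of a nitrile sulfide to an alkyne.

From the structures, the forecaster reasoned that a reactive dipole should add readily to a small, activated alkyne. The forecaster expected a strongly negative reaction energy. It reasoned that two weak pi bonds would give way to two new single bonds and that the new ring would add stabilisation. A fragile starting dipole should make that energy drop greater still.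

How high is the barrier, then? Unless something else is named, an energy here is an electronic energy at ωB97M-V/def2-TZVP on geometries from B3LYP-D3(BJ)/def2-SVP in the gas phase, and a barrier is counted from the separated molecules. Read this way, the step has a barrier in electronic energy above the separated molecules at ωB97M-V/def2-TZVP//B3LYP-D3(BJ)/def2-SVP in the gas phase that comes to 10.9 kcal/mol. The blind forecast of 12.0 kcal/mol for the barrier in electronic energy above the separated molecules at ωB97M-V/def2-TZVP//B3LYP-D3(BJ)/def2-SVP in the gas phase was 1.1 kcal/mol too high, which counts as a hit.

That number is one way of stating the height of one saddle point. The same saddle point can be quoted in several kinds of energy, beginning from the bare electronic energy. With the zero-point term, the step shows a barrier in electronic energy with zero-point energy above the separated molecules at ωB97M-V/def2-TZVP//B3LYP-D3(BJ)/def2-SVP in the gas phase that comes to 11.2 kcal/mol. Enthalpy brings a barrier in enthalpy above the separated molecules at ωB97M-V/def2-TZVP//B3LYP-D3(BJ)/def2-SVP in the gas phase that comes to 10.9 kcal/mol. Free energy, the next kind, brings a barrier in free energy (harmonic, 1 atm) above the separated molecules at ωB97M-V/def2-TZVP//B3LYP-D3(BJ)/def2-SVP in the gas phase that comes to 21.5 kcal/mol. A separate treatment of the low modes has a barrier in free energy (low modes after Grimme, 1 atm) above the separated molecules at ωB97M-V/def2-TZVP//B3LYP-D3(BJ)/def2-SVP in the gas phase that comes to 22.6 kcal/mol. The standard state of a free energy for dissolved molecules is the fixed reference concentration at which each molecule is taken to be present. On that reference, the harmonic treatment gives a barrier in free energy (harmonic, 1 M) above the separated molecules at ωB97M-V/def2-TZVP//B3LYP-D3(BJ)/def2-SVP in the gas phase that comes to 19.6 kcal/mol. The treatment after Grimme then gives a barrier in free energy (low modes after Grimme, 1 M) above the separated molecules at ωB97M-V/def2-TZVP//B3LYP-D3(BJ)/def2-SVP in the gas phase that comes to 20.7 kcal/mol.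

The level of theory can be varied in the same way, with the geometries held fixed. On the geometries optimised at B3LYP-D3(BJ)/def2-SVP, the saddle point's and those of the minima on both sides, the barrier in electronic energy above the separated molecules in the gas phase comes to 7.8 kcal/mol at B3LYP-D3(BJ)/def2-SVP, 16.0 kcal/mol at B3LYP/6-31G(d), 12.0 kcal/mol at M06-2X/6-31G(d), 13.4 kcal/mol at M06-2X/def2-TZVP and 10.9 kcal/mol at ωB97M-V/def2-TZVP. Taken one at a time, going from B3LYP-D3(BJ)/def2-SVP to B3LYP/6-31G(d)//B3LYP-D3(BJ)/def2-SVP, in electronic energy in the gas phase, raises the barrier, counted from the separated molecules, by 8.1 kcal/mol. Likewise, going from B3LYP-D3(BJ)/def2-SVP to M06-2X/6-31G(d)//B3LYP-D3(BJ)/def2-SVP, in electronic energy in the gas phase, raises the barrier, counted from the separated molecules, by 4.1 kcal/mol. The remaining comparison is that going from B3LYP-D3(BJ)/def2-SVP to M06-2X/def2-TZVP//B3LYP-D3(BJ)/def2-SVP, in electronic energy in the gas phase, raises the barrier, counted from the separated molecules, by 5.5 kcal/mol.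

Beyond the saddle point the step reaches the product. The path ends with a reaction energy of -85.5 kcal/mol in electronic energy between the minima at the two ends of the path at ωB97M-V/def2-TZVP//B3LYP-D3(BJ)/def2-SVP in the gas phase. The same two minima carry a reaction energy of -76.5 kcal/mol in electronic energy between the minima at the two ends of the path at B3LYP-D3(BJ)/def2-SVP in the gas phase. The overall step has a reaction energy of -91.4 kcal/mol in electronic energy between the separate, relaxed molecules of the two sides at ωB97M-V/def2-TZVP//B3LYP-D3(BJ)/def2-SVP in the gas phase. The blind forecast of -68.0 kcal/mol for the reaction energy in electronic energy between the separate, relaxed molecules of the two sides at ωB97M-V/def2-TZVP//B3LYP-D3(BJ)/def2-SVP in the gas phase was 23.4 kcal/mol too high.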